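On seeing `C(=O)(O)[C@H](C/N=c1/c(=O)c(O)c1O)[NH2+:4][C@:2](OC(C)(C)C)([O-:9])Oc1ccccc1.[O:10]=[c:7]1[nH:8]cccc1>>OC(=O)[C@H](C/N=c1\c(O)c(O)c1=O)[NH:4][C@:2](OC(C)(C)C)([OH:9])Oc1ccccc1.c1cc[c:7]([n:8]c1)[OH:10]`, the forecaster thought of how costly charge separation on nearby atoms should be in the gas phase.

In kind, the step is a proton relay through 2-pyridone that turns a zwitterionic tetrahedral adduct into the neutral one.

I read the drawing for myself before going on. On the left, C2 carries O9 with a negative charge. C2 also carries N4 with a positive charge, and N4 holds H4. A phenoxy group and a tert-butoxy group complete C2. The second reactant is the pyridone `[c:7]1([nH:8]cccc1)=[O:10]`. In it, N8 holds H8. N8 and O10 both attach to C7, so the ring offers two sites one atom apart. On the right, the second product is `[c:7]1([OH:10])[n:8]cccc1`. I list the changes. O9-H8 forms. H4-O10 forms. N4-H4 breaks. N8-H8 breaks. I commit to that reading.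

Now back to the forecaster. It reasoned that neutralising those charges should drive the step. It thought that both transfers would be short hops between close heavy atoms. It argued that a strong base and a strong acid would stand at the ends. It also assumed that zero-point and thermal corrections would shrink the barrier. The forecaster inferred a figure for the barrier from these points.

Then it turned to the transition state. The forecaster reasoned that the transfer should be concerted but asynchronous. It thought that moving H8 alone would give a more separated ion pair at an electrostatic cost. It judged the alkoxide to be the stronger driver. The forecaster pictured H8 slightly past centre toward O9. It expected a stretched N8-H8 and a forming O9-H8, each with a definite length.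

I turn to the calculation. Both energies and geometries stem from OrbMol v2 (a neural network potential). Energies are gas-phase free energy (298 K and 1 atm, low modes after Grimme), measured from the starting minimum; at the start of the path the molecules form a single complex.

How high is the climb? I find a barrier that comes to 2.7 kcal/mol. The blind guess of 3.0 kcal/mol for the barrier lay 0.3 kcal/mol too high. The start is one located arrangement of the partners, in one conformer, which need not be the lowest.

For the step as a whole I note a reaction energy that comes to -2.9 kcal/mol from one end of the path to the other, with the products still together as one complex.

Next I look at the bonds in the one picture of the saddle point. Wiberg bond orders stem from GFN2-xTB. Around H4 I read N4-H4 with a bond order of 0.54 in the transition structure and H4-O10 with a bond order of 0.34. Around H8 I read O9-H8 with a bond order of 0.45 and N8-H8 with a bond order of 0.42. Two heavy-atom bonds belong here too, and the computation returns C2-O9 with a bond order of 1.14 and O10-C7 with a bond order of 1.34.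

Now distances, with H4 as my opening case. The reactant has an N4-H4 separation of 1.05 Å at the path's reactant end. At the transition state I see an N4-H4 distance of 1.20 Å in the transition state and an H4-O10 distance of 1.30 Å at the saddle point. The product shows an H4-O10 distance of 0.99 Å at the product end of the path.

I move to the oxygen that receives H8. The computed structure shows O9-H8 of length 1.20 Å at the saddle. The forecast of 1.20 Å for O9-H8 was right to the printed digit. In the product I read an O9-H8 distance of 1.00 Å at the path's product end.

One bond remains, the one from the ring nitrogen to H8. The reactant has N8-H8 at 1.04 Å at the reactant end of the path, and the saddle point has N8-H8 measuring 1.29 Å in the transition state. The guess of 1.28 Å for N8-H8 ended up 0.01 Å too short. The potential was fitted to ωB97M-V/def2-TZVPD. One shift fitted to DFT on like steps lowered the energy of the saddle point by three tenths of a kcal/mol.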